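Two bonds have to be made in `COC(=O)[C:9](C)=[N+:3]=[N-:7].C[C:6]#[C:1]C(F)(F)F>>COC(=O)[C@:9]1(C)[N:3]=[N:7][C:6](C)=[C:1]1C(F)(F)F`: C9-C1 forms and N7-C6 forms. C9-N3 drops to a single bond in the same step, and C1-C6, drawn as a triple bond in the alkyne, ends as a double bond in the product. As drawn, from left to right, this step is a 1,3-dipolar cycloaddition of a diazo compound to an alkyne.

The diazo compound `COC(=O)[C:9](C)=[N+:3]=[N-:7]` brings the chain of C9, N3 and N7, with C9 carrying a methyl group and the ester group. The alkyne `C[C:6]#[C:1]C(F)(F)F` brings C6, which carries a methyl group, and C1, which carries the trifluoromethyl group. The product `COC(=O)[C@:9]1(C)[N:3]=[N:7][C:6](C)=[C:1]1C(F)(F)F` is a five-membered ring of C9, N3, N7, C6 and C1.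

The saddle point and the minima on both sides were optimised at B3LYP-D3(BJ)/def2-SVP in the gas phase, and every other level in this account is a single point on those geometries. At the saddle point the reacting atoms form a ring of five atoms, and the non-reacting carbonyl group on C9 is s-trans, with its oxygen on the side of its bond to C9 away from the double bond C9-N3.

How high is the barrier at the level of the geometry? How far does the number differ at the other levels, on the very same structures, and in which direction? What reaction energy stands at each level? Energies are given in electronic energy at B3LYP-D3(BJ)/def2-SVP in the gas phase and a barrier is counted from the separated molecules, unless something else is named.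

With only the basis set exchanged, in electronic energy in the gas phase, the change from B3LYP-D3(BJ)/def2-SVP to B3LYP-D3(BJ)/6-31G(d)//B3LYP-D3(BJ)/def2-SVP moves the barrier, counted from the separated molecules, by 0.9 kcal/mol: the two values count as about the same. With a further basis set in its place, in electronic energy in the gas phase, the change from B3LYP-D3(BJ)/def2-SVP to B3LYP-D3(BJ)/def2-TZVP//B3LYP-D3(BJ)/def2-SVP raises the barrier, counted from the separated molecules, by 5.0 kcal/mol. Two levels with another functional and another basis set remain. For one of them, in electronic energy in the gas phase, the change from B3LYP-D3(BJ)/def2-SVP to ωB97X-D/6-311+G(d,p)//B3LYP-D3(BJ)/def2-SVP raises the barrier, counted from the separated molecules, by 5.7 kcal/mol. For the other, in electronic energy in the gas phase, the change from B3LYP-D3(BJ)/def2-SVP to ωB97X-D/def2-TZVP//B3LYP-D3(BJ)/def2-SVP raises the barrier, counted from the separated molecules, by 8.3 kcal/mol.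

What, then, are the barriers themselves? Keeping the structures of the saddle point and of the minima on both sides as B3LYP-D3(BJ)/def2-SVP gave them, the barrier in electronic energy above the separated molecules in the gas phase is 10.5 kcal/mol at B3LYP-D3(BJ)/def2-SVP, 9.6 kcal/mol at B3LYP-D3(BJ)/6-31G(d), 15.5 kcal/mol at B3LYP-D3(BJ)/def2-TZVP, 16.2 kcal/mol at ωB97X-D/6-311+G(d,p) and 18.8 kcal/mol at ωB97X-D/def2-TZVP.

Now the reaction energies. Forming the ring from the two molecules comes with a reaction energy that comes to -49.8 kcal/mol in electronic energy between the separate, relaxed molecules of the two sides at B3LYP-D3(BJ)/def2-SVP in the gas phase. On the same structures the calculation gives a reaction energy that comes to -52.6 kcal/mol in electronic energy between the separate, relaxed molecules of the two sides at B3LYP-D3(BJ)/6-31G(d)//B3LYP-D3(BJ)/def2-SVP in the gas phase. The next basis set brings a reaction energy that comes to -41.8 kcal/mol in electronic energy between the separate, relaxed molecules of the two sides at B3LYP-D3(BJ)/def2-TZVP//B3LYP-D3(BJ)/def2-SVP in the gas phase. Of the two remaining levels, one brings a reaction energy that comes to -51.8 kcal/mol in electronic energy between the separate, relaxed molecules of the two sides at ωB97X-D/6-311+G(d,p)//B3LYP-D3(BJ)/def2-SVP in the gas phase. The other brings a reaction energy that comes to -48.5 kcal/mol in electronic energy between the separate, relaxed molecules of the two sides at ωB97X-D/def2-TZVP//B3LYP-D3(BJ)/def2-SVP in the gas phase.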